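In `CC(=O)OC[C:4]1=[C:2](C)[CH2:9][N:3]=[N:6][CH2:8]1>>CC(=O)OC[C:4]([C:2](C)=[CH2:9])=[CH2:8].[N:3]#[N:6]` the bonds that have to break are C9-N3 and C8-N6. The step drawn here, read from left to right, is a retro-Diels-Alder loss of dinitrogen from a 3,6-dihydropyridazine to a diene. The reactant `CC(=O)OC[C:4]1=[C:2](C)[CH2:9][N:3]=[N:6][CH2:8]1` is a six-membered ring of four carbons and two nitrogens. Within it, a double bond joins N3 to N6 and another joins C2 to C4. C9 links C2 to N3, C8 links C4 to N6, and both of these linking atoms are methylene carbons. C2 carries a methyl group. C4 carries a methylene bridge to the oxygen of an acetate ester. The product side holds two separate molecules. One is dinitrogen, `[N:3]#[N:6]`, made up of N3 and N6 alone, and in it N6-N3 rises to a triple bond. The other is the open-chain diene `[CH2:9]=[C:2](C)[C:4](=[CH2:8])COC(C)=O`. In the diene, C9-C2 rises to a double bond, C4-C8 rises to a double bond, and C2-C4 drops to a single bond. C9 and C8 are the methylene ends of this diene, and C2 and C4 are its inner carbons. No pair of atoms that stands apart in the reactant is bonded in the products: each new double or triple bond lies between atoms already joined. The comparison is of electronic energies in the gas phase; reaction energies are differences between the separate, relaxed molecules of the two sides; both levels are run on one set of geometries, from B3LYP-D3(BJ)/def2-SVP. At M06-2X/def2-TZVP this step's reaction energy is -35.8 kcal/mol; at ωB97M-V/def2-TZVP it is -34.5 kcal/mol; the shift is +1.3 kcal/mol. In this class, with 345 steps counted, shifts run from +0.6 kcal/mol to +1.8 kcal/mol in eight cases of ten, with a median of +1.1 kcal/mol; among those counted, this step lies inside that span. For a further step of this class, add 1.1 kcal/mol to the value at M06-2X/def2-TZVP, and the result estimates its reaction energy at ωB97M-V/def2-TZVP, allowing 0.7 kcal/mol (how far the span above reaches from its median); it is the shift's spread that the margin measures: how near either level comes to the true value is another matter. For this step the rule yields -35.8 kcal/mol plus 1.1 kcal/mol, that is -34.7 kcal/mol, against -34.5 kcal/mol at ωB97M-V/def2-TZVP, a gap of 0.2 kcal/mol, inside the margin.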